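`CC[N:6](/[CH:4]=[N:9]/c1ccoc1)[C:7](C)=O`

On the left-hand side, N6 carries an ethyl group and an acetyl group whose carbonyl carbon is C7. N6 is also joined to C4, which bears one hydrogen and a double bond to N9, and N9 carries the furan ring. The step as drawn is `CC[N:6](/[CH:4]=[N:9]/c1ccoc1)[C:7](C)=O>>CC/[N:6]=[CH:4]/[N:9](c1ccoc1)[C:7](C)=O`.

As drawn, from left to right, this step is a 1,3-shift of an acyl group between the two nitrogens of an amidine.

C7-N9 forms and C7-N6 breaks. N6-C4 rises to a double bond and C4-N9 drops to a single bond.

What should the saddle point cost? From these structures one would expect C7 to bridge N6 and N9 at the saddle point. The forecaster reasoned that this cyclic arrangement would be costly. It reasoned that the lone pair of N9 would meet the carbonyl at a poor angle. The forecaster judged that the amide stabilisation of the reactant would be largely sacrificed at the saddle point.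

And where should the step end? The forecaster reasoned that the furan ring on N9 would compete with the carbonyl for the lone pair of N9 in the product. It reasoned that the double bond of the product would lose its conjugation with the furan ring. The reactant should be the more stable isomer, and the step should end uphill.

How high is the saddle point? Here the level is ωB97M-V/def2-TZVP//B3LYP-D3(BJ)/def2-SVP in the gas phase, energies are told in electronic energy and a barrier is measured from the reactant at its lowest located minimum, save where something else is named. The calculation places the saddle point at a barrier of 42.1 kcal/mol above the reactant at its lowest located minimum, in electronic energy at ωB97M-V/def2-TZVP//B3LYP-D3(BJ)/def2-SVP in the gas phase. The blind forecast of 32.0 kcal/mol for the barrier in electronic energy above the reactant at its lowest located minimum at ωB97M-V/def2-TZVP//B3LYP-D3(BJ)/def2-SVP in the gas phase proved 10.1 kcal/mol too low.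

What happens to this figure as terms join the bare energy? The first correction gives a barrier of 40.0 kcal/mol above the reactant at its lowest located minimum, in electronic energy with zero-point energy at ωB97M-V/def2-TZVP//B3LYP-D3(BJ)/def2-SVP in the gas phase. The second gives a barrier of 40.0 kcal/mol above the reactant at its lowest located minimum, in enthalpy at ωB97M-V/def2-TZVP//B3LYP-D3(BJ)/def2-SVP in the gas phase.

What enters a rate expression is the difference between the saddle point and the starting reactant at a given temperature and pressure. The calculation then has a barrier of 39.7 kcal/mol above the reactant at its lowest located minimum, in free energy (harmonic, 1 atm) at ωB97M-V/def2-TZVP//B3LYP-D3(BJ)/def2-SVP in the gas phase. Its counterpart for the other standard state is a barrier of 39.7 kcal/mol above the reactant at its lowest located minimum, in free energy (harmonic, 1 M) at ωB97M-V/def2-TZVP//B3LYP-D3(BJ)/def2-SVP in the gas phase. A separate treatment of the low modes brings a barrier of 40.1 kcal/mol above the reactant at its lowest located minimum, in free energy (low modes after Grimme, 1 atm) at ωB97M-V/def2-TZVP//B3LYP-D3(BJ)/def2-SVP in the gas phase. Its standard-state partner is a barrier of 40.1 kcal/mol above the reactant at its lowest located minimum, in free energy (low modes after Grimme, 1 M) at ωB97M-V/def2-TZVP//B3LYP-D3(BJ)/def2-SVP in the gas phase.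

From where is the climb counted? The path need not start at the lowest minimum of the reactant. The same saddle point also stands at a barrier of 38.7 kcal/mol above the minimum at the reactant end of the path, in electronic energy at ωB97M-V/def2-TZVP//B3LYP-D3(BJ)/def2-SVP in the gas phase.

Where does the step lead? The step carries a 4.6 kcal/mol reaction energy between the minima at the two ends of the path, in electronic energy at ωB97M-V/def2-TZVP//B3LYP-D3(BJ)/def2-SVP in the gas phase. The same two ends show a 6.0 kcal/mol reaction energy between the minima at the two ends of the path, in electronic energy at B3LYP-D3(BJ)/def2-SVP in the gas phase. The step also comes with a 4.4 kcal/mol reaction energy between the reactant and the product, each at its lowest located minimum, in electronic energy at ωB97M-V/def2-TZVP//B3LYP-D3(BJ)/def2-SVP in the gas phase. The blind forecast of 3.0 kcal/mol for the reaction energy in electronic energy between the reactant and the product, each at its lowest located minimum at ωB97M-V/def2-TZVP//B3LYP-D3(BJ)/def2-SVP in the gas phase proved 1.4 kcal/mol too low, which counts as a hit.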